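Picture the forecaster looking at `C[c:1]1[cH:2][n:7][n:3](C)[cH:8]1` and at the two fragments it gives, `C#[N+][N-]C` and `C#CC`. The forecaster thought at once of a cycloaddition run backwards, with a five-membered ring splitting into a dipole and an alkyne.

What can you read from the drawing yourself? The ring has five atoms. C1 bears a methyl group and N3 bears the other one. C1-C2 breaks and N3-C8 breaks, and with these two ring bonds gone the molecule falls into two parts. In the drawn products C8-C1 has become a triple bond and so has C2-N7.

How did the forecaster get to a barrier? It reasoned that the joining of such a dipole with an alkyne should release a great deal of energy. The forecaster argued that the ring made by this joining would be especially stable, so that the splitting should cost correspondingly much. It reasoned that the joining itself should need only a small climb, because the dipole was thought to be reactive and the methyl groups were expected to change little. The forecaster concluded that the barrier to splitting would be the cost of the reaction with that small climb set on top.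

And the look of the saddle point? The forecaster reasoned that a step costing so much energy should have a transition state like its products, with both breaking bonds expected to be stretched beyond ordinary single bonds. It thought that the carbon-carbon contact would close ahead of the carbon-nitrogen one in the joining direction, so that N3-C8 should be the longer of the two at the saddle point.

Now turn to the calculation, geometry first. The ring starts with C1-C2 measuring 1.42 Å at the reactant end of the path and N3-C8 measuring 1.36 Å. At the saddle point the calculation gives C1-C2 at 2.34 Å and N3-C8 at 2.39 Å at the transition state. How much bonding is left there? A word on definitions: charges are IAO charges and bond orders are Wiberg bond orders in the IAO basis, at B3LYP-D3(BJ)/def2-SVP. By these measures, the bond order of C1-C2 at the transition state, 0.23, and that of N3-C8, 0.21, are about the same. Averaged over both, the two breaking bonds have made 83% of their change in bond order on average at the transition state. The calculation also finds that the path has a single stage.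

How high is the climb? Here you need the convention: barriers are counted from the minimum at the reactant end of the path; unless something else is named they are given in electronic energy, in the gas phase, at ωB97M-V/def2-TZVP//B3LYP-D3(BJ)/def2-SVP. The calculation gives a barrier of 121.5 kcal/mol in electronic energy above the minimum at the reactant end of the path at ωB97M-V/def2-TZVP//B3LYP-D3(BJ)/def2-SVP in the gas phase. For the whole step it gives a reaction energy of 108.2 kcal/mol in electronic energy between the minima at the two ends of the path at ωB97M-V/def2-TZVP//B3LYP-D3(BJ)/def2-SVP in the gas phase.

Now go through the guesses one at a time. On the position of the saddle point: the blind forecast that the transition state would be late holds: the saddle point is late. On the carbon-carbon distance: the blind forecast of 2.20 Å for C1-C2 at the transition state came out 0.14 Å too short, which counts as a hit. On the nitrogen-carbon distance: the forecast of 2.35 Å for N3-C8 came out 0.04 Å too short, which counts as a hit. On the energy: the blind forecast of 78.0 kcal/mol for the barrier in electronic energy above the minimum at the reactant end of the path at ωB97M-V/def2-TZVP//B3LYP-D3(BJ)/def2-SVP in the gas phase came out 43.5 kcal/mol too low.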